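The groups at the reacting atoms can be read straight off the drawing: `[BH3-:3][NH3+:5].N#CC/[N:8]=[CH:9]/c1ccccc1>>[BH2:3][NH2:5].N#CC[NH:8][CH2:9]c1ccccc1`. As drawn, from left to right, this step is a transfer of two hydrogens from an amine borane to an imine.

In the amine borane `[BH3-:3][NH3+:5]`, B3 and N5 are joined to each other and carry nothing but hydrogens, three on each. The drawing puts a formal negative charge on B3 and a formal positive charge on N5. No carbon group sits on either atom. Of the six hydrogens, two take part in the reaction: H3 on B3 and H5 on N5.

The imine `N#CC/[N:8]=[CH:9]/c1ccccc1` has its double bond between N8 and C9. N8 carries a methylene group, and that methylene group carries a cyano group. As drawn, N8 has no hydrogen. C9 carries one hydrogen and a phenyl ring of six carbons, joined to C9 directly. The cyano group and the phenyl ring take no part in the bond changes as drawn.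

Two bonds break and two bonds form, and each hydrogen changes partner. H5 leaves N5: H5-N5 breaks and H5-N8 forms. H3 leaves B3: B3-H3 breaks and H3-C9 forms. C9-N8 drops to a single bond.

Two molecules stand on the right of the arrow. In `N#CC[NH:8][CH2:9]c1ccccc1`, N8 now bears a hydrogen beside its methylene group, and C9 bears two hydrogens beside the phenyl ring. In `[BH2:3][NH2:5]`, B3 and N5 each bear two hydrogens, and the drawing shows neither atom with a formal charge.

Both barriers count from the separated molecules, at B3LYP-D3(BJ)/def2-SVP, with geometries and harmonic frequencies of that level, as ideal gases at 298.15 K and 1 atm each; in this class two molecules meet at the saddle point. A Gibbs free energy of activation adds to the electronic barrier the changes in zero-point energy, thermal enthalpy and, times minus the temperature, entropy. A correction of +10.3 kcal/mol leads from 4.4 kcal/mol in electronic energy to 14.7 kcal/mol in free energy. Two molecules become one unit at the saddle point, so free motion turns into vibration: the entropy term alone comes to +12.4 kcal/mol. 51 reactions of the class are counted: their median correction is +10.0 kcal/mol, and four of five run from +9.1 kcal/mol to +11.7 kcal/mol; here it lies inside that range. A margin of 1.7 kcal/mol around the electronic barrier plus 10.0 kcal/mol took in at least four in five of these reactions: keep it for a further reaction. Here: 14.4 kcal/mol by the sum, 14.7 kcal/mol by the calculation: 0.3 kcal/mol apart, inside the margin. With the geometries unchanged, a better level, ωB97M-V/def2-TZVP, gives this step an electronic barrier of 11.4 kcal/mol.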